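On seeing these structures, a forecaster would think first of a new ring. The step as drawn is `c1ccc([N+:1](=[CH2:3])[O-:9])cc1.C1CC1[CH:4]=[CH2:5]>>c1ccc([N:1]2[CH2:3][C@H:4](C3CC3)[CH2:5][O:9]2)cc1`. As drawn, from left to right, this step is a 1,3-dipolar cycloaddition of a nitrone to an alkene. Partner A is `[CH2:3]=[N+:1]([O-:9])c1ccccc1`, which bears N1, C3 and O9, and partner B is `[CH2:5]=[CH:4]C1CC1`, which bears C4 and C5.

Which bonds must change? The drawings settle that much. Two bonds form, C3-C4 and O9-C5. C3-N1 and C4-C5 each drop to a single bond. The product holds a ring of five atoms: N1, C3, C4, C5 and O9. N1 carries the phenyl group and C4 carries the cyclopropyl group, while C3 and C5 are methylene ends within the ring.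

How hard should the step be? The forecaster reasoned that the cyclopropyl group on C4 would be a weak donor. It reasoned that the alkene would therefore stay an ordinary, unactivated partner. The phenyl group on N1 should lower the reactivity of partner A a little. The forecaster judged the barrier from these points.

What should the transition state look like? The forecaster reasoned that the two forming bonds would differ in length. The bond from C3 to the substituted carbon C4 should be the longer one. The bond from O9 to the exposed terminal carbon C5 should be the shorter one. The forecaster concluded that both would still be well extended and that the transition state would be early.

Does the path stop at an intermediate on the way? The path runs in one stage.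

How long are the forming bonds at the saddle point? The optimised structure has a C3-C4 distance of 2.17 Å at the transition state. The forecast of 2.25 Å for C3-C4 proved 0.08 Å too long, which counts as a hit. For the other new bond, the same structure has an O9-C5 distance of 2.18 Å. The forecast of 2.10 Å for O9-C5 proved 0.08 Å too short, which counts as a hit. Once the ring has closed, the calculation has a C3-C4 distance of 1.55 Å at the product end of the path and an O9-C5 distance of 1.44 Å.

How far have the bonds changed at the saddle point? By bond order is meant the Wiberg bond order in the IAO basis, by charge the IAO charge, at B3LYP-D3(BJ)/def2-SVP. The new bonds appear as C3-C4 with a bond order of 0.39 at the transition state and O9-C5 with a bond order of 0.32. Among the bonds already present in the partners stand C3-N1 with a bond order of 1.33, C4-C5 with a bond order of 1.53 and N1-O9 with a bond order of 1.21.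

Where on the path does this saddle point stand? C3-C4 stands at 39% of its change in bond order, and O9-C5 stands at 33% of its change in bond order. On average the two forming bonds stand at 36% of their change in bond order. The blind forecast that the transition state would be early holds: the transition state is early.

Has charge moved between the partners? Partner B has given up 0.04 e of charge at the transition state, and partner A has taken up 0.04 e of charge at the transition state. On partner A, the carbon end pairs C3 with a charge of -0.26 e at the reactant end of the path with C3 with a charge of -0.18 e at the transition state. Its oxygen end pairs O9 with a charge of -0.49 e at the reactant end of the path with O9 with a charge of -0.44 e at the transition state. On partner B, the substituted end pairs C4 with a charge of -0.12 e at the reactant end of the path with C4 with a charge of -0.15 e at the transition state. Its terminal end pairs C5 with a charge of -0.29 e at the reactant end of the path with C5 with a charge of -0.23 e at the transition state.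

The energies come next, and the level is ωB97M-V/def2-TZVP//B3LYP-D3(BJ)/def2-SVP in the gas phase, the energies are given in enthalpy and a barrier is counted from the separated molecules, unless something else is named.

Which pairing of frontier orbitals has the narrower gap? Partner A has the HOMO of partner A at -6.2 eV at B3LYP-D3(BJ)/def2-SVP and the LUMO of partner A at -1.6 eV at B3LYP-D3(BJ)/def2-SVP. Partner B has the HOMO of partner B at -6.6 eV at B3LYP-D3(BJ)/def2-SVP and the LUMO of partner B at 0.4 eV at B3LYP-D3(BJ)/def2-SVP. The gap from the HOMO of partner A to the LUMO of partner B at B3LYP-D3(BJ)/def2-SVP, 6.5 eV, is larger than the gap from the HOMO of partner B to the LUMO of partner A at B3LYP-D3(BJ)/def2-SVP, 5.0 eV.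

What does it cost to bring the partners into shape? The electronic distortion energy of partner B at B3LYP-D3(BJ)/def2-SVP in the gas phase, 7.7 kcal/mol, is smaller than that of partner A, 11.9 kcal/mol. Once so shaped, the two partners meet with an electronic interaction energy of -14.5 kcal/mol between the two distorted partners at the transition state at B3LYP-D3(BJ)/def2-SVP in the gas phase.

What separates the two ends of the step? Between them stands a reaction energy that comes to -34.4 kcal/mol in enthalpy between the separate, relaxed molecules of the two sides at ωB97M-V/def2-TZVP//B3LYP-D3(BJ)/def2-SVP in the gas phase.

How high is the climb to the transition state? The calculation first offers a barrier that comes to 5.0 kcal/mol in electronic energy above the separated molecules at B3LYP-D3(BJ)/def2-SVP in the gas phase. Next comes a barrier that comes to 11.6 kcal/mol in enthalpy above the separated molecules at ωB97M-V/def2-TZVP//B3LYP-D3(BJ)/def2-SVP in the gas phase. The blind forecast of 14.5 kcal/mol for the barrier in enthalpy above the separated molecules at ωB97M-V/def2-TZVP//B3LYP-D3(BJ)/def2-SVP in the gas phase proved 2.9 kcal/mol too high.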